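What happens to the bonds in `O=[c:2]1[o:5][n:1][c:3]([CH2:9]CC(F)F)[o:6]1>>O=[C:2]=[O:5].FC(F)C[CH2:9][N:1]=[C:3]=[O:6]`, and how high is the barrier?

Start with the bonds that have to be made and broken, and read them off the labels. C9-N1 forms. C9-C3 breaks. N1-O5 breaks. C2-O6 breaks. That is one bond made and three broken. Two more bonds are neither made nor broken but change their order: C3-O6 rises to a double bond, and O5-C2 rises to a double bond.

Now look at where those atoms stand in the reactant, `O=[c:2]1[o:5][n:1][c:3]([CH2:9]CC(F)F)[o:6]1`. It is a five-membered ring. Walk round it: C2, O5, N1, C3, O6, and back to C2. The ring therefore holds two carbons, two oxygens and one nitrogen. C2 carries a carbonyl oxygen outside the ring. C3 carries the side chain, and C9 is the methylene end of that chain, the atom joined to the ring. Beyond C9 come a second methylene and a carbon bearing two fluorines, and none of the bonds out there changes.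

Next, see what the broken bonds do to the ring. N1-O5 and C2-O6 are both ring bonds and share no atom, so cutting them leaves two fragments. One fragment is C2 with O5 and the carbonyl oxygen. O5 stays on C2, now through a double bond, and this fragment is `O=C=O`, carbon dioxide.

The other fragment holds N1, C3 and O6. N1 and C3 stay joined. The side chain starts on C3 and ends on N1, and C3 is left with two neighbours, N1 and O6. That is `O=C=NCCC(F)F`, an isocyanate. Neither side of the arrow shows a formal charge. One reactant gives two products here, in one step with one saddle point.

Each number in a solvent rests on single points at the gas-phase geometries, in electronic energy at B3LYP-D3(BJ)/def2-SVP, and is set against the gas phase; the barrier is counted from the minimum at the reactant end of the path; up to 0.5 kcal/mol counts as about the same. The calculation finds a barrier of 38.5 kcal/mol in the gas phase. Acetonitrile raises the barrier by 1.5 kcal/mol in the conductor-like model and raises it by 1.6 kcal/mol in SMD. Toluene raises the barrier by 0.8 kcal/mol in the conductor-like model and raises it by 0.8 kcal/mol in SMD. Acetonitrile leaves the barrier 0.7 kcal/mol above where toluene leaves it, both in the conductor-like model. By charge is meant the IAO charge. The labelled atoms are C2, C3, C9, N1, O5 and O6 as drawn, and at them C9-N1 forms, C9-C3 breaks, N1-O5 breaks, C2-O6 breaks, C3-O6 rises to a double bond and O5-C2 rises to a double bond. The labelled atoms bear 0.37 e more charge, whatever its sign, at the transition state than at the reactant end of the path. Of every 100 of the 2,962 steps computed alike whose labelled atoms bear over 0.10 e more charge, signs aside, at the transition state, acetonitrile in the conductor-like model lowers the barrier in 71, leaves it about the same in 20 and raises it in 9: this step is one of the 9 with the higher barrier; in SMD acetonitrile raises this step's barrier.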